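The bonds to make and break are named by the atom labels of the reaction as drawn: `F[C:4]F.c1coc([C:2]2=[CH:9]CCC2)c1>>F[C:4]1(F)[C@@H:9]2CCC[C@:2]12c1ccco1`. As drawn, from left to right, this step is an addition of a singlet carbene to an alkene (cyclopropanation). C4-C9 and C4-C2 are the two new bonds on the product side, and both end at the same carbon, C4. No bond between two atoms is gone; C9-C2, the double bond of the alkene, drops to a single bond. Two molecules stand on the left. The carbene is difluorocarbene, in which C4 bears two fluorine atoms, no hydrogen and no third substituent. The alkene is a cyclopentene carrying a furan ring. C2 bears that furan ring, joined through the furan carbon next to the ring oxygen, along with a methylene group of the cyclopentene. C9 bears one hydrogen and a further methylene group of the same ring. The right side holds one bicyclic molecule, a cyclopropane fused to a cyclopentane along a shared edge. That edge is C9-C2, and the third cyclopropane corner is C4, carrying its two fluorine atoms. The drawing fixes the configuration at C2 and at C9. The energies are electronic, in the gas phase; both levels are run on one set of geometries, from B3LYP-D3(BJ)/def2-SVP; reaction energies are differences between the separate, relaxed molecules of the two sides. At B3LYP-D3(BJ)/def2-SVP this step's reaction energy is -51.3 kcal/mol; at B3LYP-D3(BJ)/def2-TZVP it is -41.7 kcal/mol: a shift of +9.6 kcal/mol. Over 153 counted steps of this class, the same change of level shifts the reaction energy by +9.4 kcal/mol in the median, by +8.7 kcal/mol to +10.1 kcal/mol in eight of ten; this step, one of those counted, lies inside that span. With a further step of this class in hand, its reaction energy at B3LYP-D3(BJ)/def2-SVP plus 9.4 kcal/mol stands for the one at B3LYP-D3(BJ)/def2-TZVP, with a margin of 0.7 kcal/mol, that span's farthest reach from its median; the margin is on the shift between the two levels alone, not on how accurate either level is. This step by the rule: -51.3 kcal/mol plus 9.4 kcal/mol comes to -41.9 kcal/mol, where B3LYP-D3(BJ)/def2-TZVP gives -41.7 kcal/mol; the two values lie 0.2 kcal/mol apart, inside the margin; if the 9.4 kcal/mol is left out, the gap comes to 9.6 kcal/mol.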